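`C[C:9](C)=[CH:4]OC(F)(F)F.C[C:5](=[O:6])[O:2][OH:3]>>C[C:9]1(C)[C@H:4](OC(F)(F)F)[O:3]1.C[C:5]([OH:6])=[O:2]`

`C[C:9](C)=[CH:4]C1CC1.C[C:5](=[O:6])[O:2][OH:3]>>C[C:9]1(C)[C@@H:4](C2CC2)[O:3]1.C[C:5]([OH:6])=[O:2]`

Read from left to right, both reactions drawn here are of one class: each is an epoxidation of an alkene by a peracid (the Prilezhaev reaction).

Same in both the trifluoromethoxy member and the cyclopropyl member: the oxidant and the alkene core. The oxidant is peracetic acid, with a methyl group on C5, a double bond from C5 to O6 and a single bond from C5 to O2; O2 is bound to O3, and O3 holds H3. The alkene has its double bond between C9 and C4; C9 carries two methyl groups, C4 one hydrogen and the group that varies.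

The bond changes are the same in both. C9-O3, C4-O3 and H3-O6 form; O3-H3 and O3-O2 break. C9-C4 drops to a single bond. C5-O6 drops to a single bond. O2-C5 rises to a double bond.

The one change is the group on C4. In the trifluoromethoxy member it is bound to C4 through its oxygen, and behind that oxygen stands a carbon with three fluorines. In the cyclopropyl member a ring carbon is bound to C4. Either way the group sits directly on an atom that gains a bond to O3, and none of the group's own bonds form or break.

The products are an epoxide and acetic acid. The epoxide has a three-membered ring of two carbons and one oxygen, with the two methyl groups on one ring carbon and the varied group on the other.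

The numbers compared are electronic energies at B3LYP-D3(BJ)/def2-SVP; two barriers that lie 1.0 kcal/mol or less apart count as too close to call; both members' barriers are counted from the separated molecules; the energies in both media rest on the geometries optimised in the gas phase. The trifluoromethoxy member comes to a barrier of 10.4 kcal/mol in the gas phase, the cyclopropyl member to one of 7.7 kcal/mol: the two lie 2.7 kcal/mol apart, and the cyclopropyl member has the lower barrier. The trifluoromethoxy member's barrier stands at 9.4 kcal/mol and the cyclopropyl member's at 6.5 kcal/mol in a conductor-like polarizable continuum model of toluene; the gap is 2.9 kcal/mol, and the lower barrier is the cyclopropyl member's. With the change of medium the trifluoromethoxy member's barrier moves by -1.0 kcal/mol and the cyclopropyl member's by -1.2 kcal/mol; the gap, the cyclopropyl member's barrier less the trifluoromethoxy member's, goes from -2.7 kcal/mol to -2.9 kcal/mol: a move of 0.2 kcal/mol. Among 549 counted pairs that 402 reactions of the class form, the same change of medium moves a barrier by 0.8 kcal/mol in the median and a pair's gap by 0.3 kcal/mol, sizes without sign; eight of ten gaps move by 0.7 kcal/mol or less; the order that is called in the gas phase, in 388 pairs, stands in the conductor-like model of toluene in 357, is turned round in none and is too close to call in 31; this pair is among those counted. If a further pair of this class is in question, the gap in the gas phase carries over to the conductor-like model of toluene as it is, within 0.7 kcal/mol in eight cases of ten; a barrier by itself moves by 0.8 kcal/mol in the median, at least twice as far as a gap (0.3 kcal/mol); what is counted is how the change of medium carries through a pair, not the error of the continuum model. With 0.2 kcal/mol, the move of this pair's gap lies within the 0.7 kcal/mol that eight of ten keep; the order of the two holds, with the cyclopropyl member the lower in the gas phase as in the conductor-like model of toluene.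

How often such an estimate holds was counted on some computed cases of the class; for further cases it may hold less often.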